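What does this step do, and how high is its barrier? Here it is as drawn: `O(c1cc(C(=O)c2c3sccc3nc(n2)Nc2[c:4]c(OC[CH:1]=[CH2:7])c(OC)cc2)cc(OC)c1OC)C>>c1(Nc2[c:4]3[CH2:7][CH:1]COc3c(OC)cc2)nc(C(c2cc(OC)c(OC)c(OC)c2)=O)c2sccc2n1`.

Begin with the atoms around the reacting centres. C4 is a ring carbon drawn as a radical. One of its ring neighbours bears the amino link, and the other bears the allyloxy group. In that group, C1 is the inner alkene carbon, joined to the oxygen-bearing methylene, and C7 is the terminal methylene. C7-C4 forms, and C7-C1 falls to a single bond. In the product, C1 carries the radical.

The drawing shows an attack of an aryl radical on an allyl group that closes a six-membered ring.

What might one foresee from the structures alone? The forecaster reasoned that the unpaired electron sat in an in-plane orbital of high s character. It thought this radical very reactive. The addition should also release much energy, since a strong bond to an aromatic carbon should replace a carbon-carbon pi bond. The barrier should therefore be small and the transition state early. Reaching the terminal carbon would need a somewhat distorted approach, and that should add to the cost. Part of the cost should lie in bringing the alkene over the radical orbital. With an early transition state, C7-C4 should remain long.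

Now look at the alkene bond, where the computation yields C7-C1 of length 1.32 Å at the reactant end of the path and C7-C1 measuring 1.34 Å at the transition state. The new bond appears with C7-C4 at 2.34 Å at the saddle. The guess of 2.28 Å for C7-C4 came out 0.06 Å too short. The finished ring holds C7-C4 measuring 1.51 Å at the product end of the path and C7-C1 measuring 1.48 Å at the product end.

How high is the climb? The origin of energies and structures is OrbMol v2 (a neural network potential). Gas-phase electronic energy is meant, counted from the reactant-side minimum. For this ring closure the computation shows a barrier that comes to 6.6 kcal/mol. The blind guess of 8.0 kcal/mol for the barrier turned out 1.4 kcal/mol too high. Closing the ring comes with a reaction energy of -39.6 kcal/mol between the two end minima. The barrier rests on a single starting conformer. The potential mimics ωB97M-V/def2-TZVPD.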